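How far along its path does the saddle point of this step lie, and how does that place stand among the steps of its class and beside the reaction energies of those steps?

The answer starts at the reactant end of the path, before any bond has started to change. The reaction as drawn is `COC(=O)[C:2]1=[CH:9][C@@H:4]2[C@@H](OC)[C@H](C)[C@H:3]1[O:6][C:1]2=O>>COC(=O)[C:2]1=[CH:3][C@@H](C)[C@H](OC)[CH:4]=[CH:9]1.O=[C:1]=[O:6]`. The step drawn here, read from left to right, is a retro-Diels-Alder loss of carbon dioxide from the bicyclic adduct of a 2-pyrone and an alkene.

The reactant, `COC(=O)[C:2]1=[CH:9][C@H:4]2[C:1](=O)[O:6][C@@H:3]1[C@@H](C)[C@@H]2OC`, is built on a six-membered carbon ring that holds one double bond and carries a two-atom bridge across it. C1 and O6 are the two atoms of that bridge. C1 also bears a doubly bonded oxygen and is bonded to C4 on one side and to O6 on the other, and O6 is bonded to C3. C3 and C4 are the bridgehead carbons, and each bears one hydrogen. The ring double bond is C2-C9. C2 bears the ester group and is bonded to C3, while C9 bears one hydrogen and is bonded to C4. The two remaining ring carbons link the bridgeheads by a second route: the one bonded to C4 bears a methoxy group, and the one bonded to C3 bears a methyl group.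

Two bonds break, C4-C1 and C3-O6, and each joins a bridgehead to a bridge atom. C1 and O6 leave with the oxygen on C1 as carbon dioxide, `O=[C:1]=[O:6]`. O6-C1 rises to a double bond. In the ring, C4-C9 rises to a double bond, C2-C3 rises to a double bond, and C9-C2 drops to a single bond. The remaining product, `COC(=O)[C:2]1=[CH:3][C@@H](C)[C@H](OC)[CH:4]=[CH:9]1`, is a six-membered carbon ring with two double bonds. The ester group stays on C2, which is now an atom of the double bond C2-C3. C3 and C4 each keep their hydrogen, and the carbons bearing the methyl and methoxy groups stand next to them as before.

How far a bond has come means the share that it has made of its change in Wiberg bond order between the path's two ends; energies are electronic, at B3LYP-D3(BJ)/def2-SVP, in the gas phase, counted from the minimum at the reactant end of the path. 31.8 kcal/mol up to the saddle point, -7.6 kcal/mol from end to end of the path. At the saddle point C4-C1 measures 1.83 Å (bond order 0.54) and C3-O6 measures 2.14 Å (bond order 0.29). At the saddle point the two breaking bonds have come 55% of their way on the mean; its class, 246 steps computed alike, has a median of 54%, with eight of ten from 53% to 55%: this step lies at the upper edge of that span, within a point of its end. Halved at the median of their reaction energies, -9.5 kcal/mol, these steps show a median of 54% at the saddle points of the more downhill half and of 54% in the other half: within a point of each other: in this class the two halves do not part; this step is of the less downhill half. Three classes computed alike, in the order of their median reaction energies, each with that median and with the median of how far the bonds have come at its saddle points: 158 steps of the kind a 1,3-dipolar cycloaddition of a nitrile oxide to an alkyne: -76.0 kcal/mol, 18%; this step's own class, 246 steps: -9.5 kcal/mol, 54%; 218 steps of the kind a [1,5]-sigmatropic shift of a silyl group around a cyclopentadiene ring: +1.8 kcal/mol, 51%. In 0 of every 100 steps of this step's class the bond that stands in C4-C1's place is further along at the saddle point than the one in C3-O6's, in 100 the other way round; in 0 the two are level or no call can be made; in this step C3-O6 is the further along. On a next step of this step's class allow for one point to either side of the class's median: eight of ten or more of its steps lie within that.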